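Which bonds have to be made and which broken, label by label, in `c1coc(-c2cccc[n:9]2)c1.C[C:3](=[O:5])[O:2][OH:6]>>c1coc(-c2cccc[n+:9]2[O-:6])c1.C[C:3]([OH:5])=[O:2]`? The step drawn here, read from left to right, is an oxidation of a pyridine at nitrogen to its N-oxide by a peracid. You make N9-O6 and H6-O5, and you break O6-H6 and O6-O2. What stands on the left? One molecule is a pyridine, a six-membered ring that holds the nitrogen N9. The ring carbon next to N9 carries a furan ring, five-membered, joined through the carbon next to the furan oxygen. Look at N9 itself: its two ring neighbours are both carbons, and it bears neither a hydrogen nor a formal charge. The other molecule is peracetic acid. Its C3 bears a methyl group, a double bond to O5 and a single bond to O2; O2 is joined to O6, and O6 carries H6. What stands on the right? One product is the oxide of the pyridine, where O6 has N9 as its sole partner. As drawn, N9 bears a formal positive charge and O6 a formal negative charge. The other product is acetic acid, a carboxylic acid with its hydroxyl group at O5. And what happens at C3? You can read that off the two oxygens: O2-C3 rises to a double bond, and C3-O5 drops to a single bond. The energies are electronic, in the gas phase; by reaction energy is meant the difference between the separate, relaxed molecules of the two sides; both levels are run on one set of geometries, from B3LYP-D3(BJ)/def2-SVP. For this step the calculation gives a reaction energy of -26.3 kcal/mol at B3LYP-D3(BJ)/def2-SVP and of -21.6 kcal/mol at ωB97M-V/def2-TZVP; that is a shift of +4.7 kcal/mol. Among the 58 steps counted for this class, the median shift is +4.1 kcal/mol, with eight of ten between +3.8 kcal/mol and +5.0 kcal/mol; this step is among those counted and lies inside that span. Given a further step of the class, add 4.1 kcal/mol to the value at B3LYP-D3(BJ)/def2-SVP, and the result estimates its reaction energy at ωB97M-V/def2-TZVP; the margin is 0.9 kcal/mol, that span's farthest reach from its median; such a margin covers the move from one level to the other and says nothing of the error left at the second. On this step: -26.3 kcal/mol plus 4.1 kcal/mol gives -22.2 kcal/mol; the value computed at ωB97M-V/def2-TZVP is -21.6 kcal/mol; 0.6 kcal/mol apart, inside the margin.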